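`[N-:8]=[N+:1]=[O:2].CC(=O)[C:5]1=[CH:4]C(=O)C=CC1=O>>CC(=O)[C@@:5]12C(=O)C=CC(=O)[C@@H:4]1[O:2][N:1]=[N:8]2`

`[N-:8]=[N+:1]=[O:2].COC(=O)[C:5]1=[CH:4]C(=O)C=CC1=O>>COC(=O)[C@@:5]12C(=O)C=CC(=O)[C@@H:4]1[O:2][N:1]=[N:8]2`

Read from left to right, both reactions drawn here are of one class: each is a 1,3-dipolar cycloaddition of nitrous oxide to an alkene.

In the acetyl member and the methoxycarbonyl member alike, one partner is the same small molecule: nitrous oxide, a chain of three atoms, N8, N1 and O2, drawn with a negative charge on the terminal nitrogen N8 and a positive charge on the central nitrogen N1. The other partner in each is a benzoquinone, a six-membered carbon ring with two ring carbonyl groups opposite each other and two carbon-carbon double bonds. One of these double bonds, C4-C5, is the reacting one. C4 carries a hydrogen atom, and C5 carries the substituent. Two bonds form in both reactions: O2-C4 and N8-C5. No two atoms bonded in the reactants come apart in the products. C4-C5 drops to a single bond, and O2-N1 drops to a single bond. The one change from member to member is the group on C5, which is an acetyl group in the one and a methoxycarbonyl group in the other. Each group is attached through its carbonyl carbon, and that carbonyl carbon bears a methyl group in the first and a methoxy group in the second. The group therefore sits directly on an atom that gains a bond. Each product is a bicycle: a new five-membered ring of O2, N1, N8, C5 and C4 shares the C4-C5 edge with the six-membered ring, which keeps its two carbonyl groups and its other carbon-carbon double bond. C5 now bears no hydrogen and holds the group, and C4 keeps its hydrogen.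

The zero of both barriers is the separated molecules; the geometries come from B3LYP-D3(BJ)/def2-SVP for both levels; all barriers here are electronic energies in the gas phase; a gap is called only where it is larger than 1.0 kcal/mol.

At B3LYP-D3(BJ)/def2-SVP the calculation gives 24.6 kcal/mol for the acetyl member and 26.1 kcal/mol for the methoxycarbonyl member, a gap of 1.5 kcal/mol with the acetyl member as the lower.

At ωB97M-V/def2-TZVP the barrier is 27.9 kcal/mol for the acetyl member and 29.6 kcal/mol for the methoxycarbonyl member; the gap is 1.7 kcal/mol, and the lower barrier is the acetyl member's.

From B3LYP-D3(BJ)/def2-SVP to ωB97M-V/def2-TZVP the acetyl member's barrier moves by +3.3 kcal/mol and the methoxycarbonyl member's by +3.5 kcal/mol: the gap (the methoxycarbonyl member's barrier less the acetyl member's) goes from +1.5 kcal/mol to +1.7 kcal/mol and so moves by 0.2 kcal/mol.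

Over 245 counted pairs, made of 216 reactions of this class, a barrier's move has a median size of 5.4 kcal/mol, a gap's move one of 0.4 kcal/mol, and eight of ten gaps move by no more than 0.8 kcal/mol; taken over the 136 pairs whose gap is called at B3LYP-D3(BJ)/def2-SVP: the same order at ωB97M-V/def2-TZVP in 110, the other order in none, too close to call in 26; this pair is one of those counted.

Should a further pair of this class come up, what the gap is at B3LYP-D3(BJ)/def2-SVP serves as the estimate at ωB97M-V/def2-TZVP, and eight of ten stay within 0.8 kcal/mol of that; a single barrier is another matter: its median move, 5.4 kcal/mol, is at least twice the gap's, 0.4 kcal/mol; these numbers leave aside how near either level comes to the truth.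

Worked on this pair: a move of 0.2 kcal/mol, within the allowance of 0.8 kcal/mol; the acetyl member has the lower barrier at B3LYP-D3(BJ)/def2-SVP and at ωB97M-V/def2-TZVP alike: the order holds.

How often such an estimate holds was counted on some computed cases of the class; for further cases it may hold less often.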